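Two bonds have to be made in `C[C:2]#[N+:4][S-:8].COC(=O)O[CH:5]=[C:1](C)C>>COC(=O)O[C@@H:5]1[C:2](C)=[N:4][S:8][C:1]1(C)C`: C2-C5 and S8-C1. No bond is drawn as breaking altogether. C5-C1 drops to a single bond, C2-N4 goes from triple to double as drawn, and the formal charges on N4 and S8 are gone in the product.

The alkene here is `COC(=O)O[CH:5]=[C:1](C)C`, with the methoxycarbonyloxy group on C5 and two methyl groups on C1. The other member keeps `CC#[N+][S-]` as its partner and uses `C[C:1](C)=[CH:5]CC#N`, with the cyanomethyl group on C5. In the methoxycarbonyloxy member an oxygen is bonded to C5, in the cyanomethyl member a methylene carbon. Nothing else differs. The change sits directly on an atom that gains a bond.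

As somebody who makes rings like these, I ask three things. How high is the barrier with each group? Does anything at the transition state look different at C5, where the swap was made? And does the step end in a different place?

For the energies, the level is ωB97M-V/def2-TZVP//B3LYP-D3(BJ)/def2-SVP in the gas phase and the energies are given in electronic energy, unless something else is named; a barrier is counted from the separated molecules. Computed side by side, going from the cyanomethyl member to the methoxycarbonyloxy member raises the barrier in electronic energy above the separated molecules at ωB97M-V/def2-TZVP//B3LYP-D3(BJ)/def2-SVP in the gas phase by 2.6 kcal/mol, from 10.9 kcal/mol to 13.5 kcal/mol.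

Now the two transition states, one beside the other. For what comes next, bond orders are Wiberg bond orders in the IAO basis and charges are IAO charges, at B3LYP-D3(BJ)/def2-SVP. On the position along the path, the transition state is early in both members.

The group stands on C5. The atom to look at is C5 itself: what charge does it carry at the saddle point? The charge on C5 at the transition state of the methoxycarbonyloxy member, -0.01 e, is more positive than that at the transition state of the cyanomethyl member, -0.18 e.

And the new bonds, C2-C5 at the changed carbon and S8-C1 on the other side of the ring, with the atoms at their ends? The two members are about the same in the C2-C5 distance, the S8-C1 distance, the charge on C2, the charge on S8 and the charge on C1, all at the transition state.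

The products are `COC(=O)O[C@@H:5]1[C:2](C)=[N:4][S:8][C:1]1(C)C` and `C[C:2]1=[N:4][S:8][C:1](C)(C)[C@@H:5]1CC#N`, each with the same ring and a different group on C5. Where does each step end? In the calculation, the reaction energy in electronic energy between the separate, relaxed molecules of the two sides at ωB97M-V/def2-TZVP//B3LYP-D3(BJ)/def2-SVP in the gas phase for the cyanomethyl member, -48.9 kcal/mol, and that for the methoxycarbonyloxy member, -48.3 kcal/mol, are about the same.

One more look at the barriers, with the method that made the geometries: the barrier in electronic energy above the separated molecules at B3LYP-D3(BJ)/def2-SVP in the gas phase for the cyanomethyl member, 5.7 kcal/mol, is lower than that for the methoxycarbonyloxy member, 8.1 kcal/mol.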